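The groups at the reacting atoms can be read straight off the drawing: `C[S@:4](=O)[O:8][CH2:6][C:7]#[C:1]C1CC1>>C[S:4](=O)(=[O:8])[C:1](C1CC1)=[C:7]=[CH2:6]`. As drawn, from left to right, this step is a [2,3] rearrangement of a propargyl sulfinate to an allenyl sulfone. In the reactant, S4 carries a methyl group and a doubly bonded oxygen, and its third bond goes to O8; the drawing marks this sulfur as a stereocentre. O8 is bonded to the methylene carbon C6, and C6 to the alkyne carbon C7. The other alkyne carbon, C1, carries a cyclopropyl group. C1-S4 forms, joining sulfur to the carbon with the cyclopropyl group, and C6-O8 breaks, parting the methylene carbon from oxygen. C7-C6 rises to a double bond, O8-S4 rises to a double bond, and C1-C7 goes from triple to double. What is new in the product is an allene with C7 at its centre: C6 is a terminal methylene end, C1 bears the cyclopropyl group and the sulfur, and S4 holds two doubly bonded oxygens. Electronic energies in the gas phase, barriers from the reactant at its lowest located minimum; both levels on geometries from B3LYP-D3(BJ)/def2-SVP. -6.7 kcal/mol: by so much this step's barrier moves from B3LYP-D3(BJ)/def2-SVP, 34.3 kcal/mol, to B3LYP-D3(BJ)/def2-TZVP, 27.6 kcal/mol. The median move among 85 steps of its class computed alike is -6.2 kcal/mol; the middle eight tenths reach from -7.2 kcal/mol to -5.6 kcal/mol: this step lies inside that span. Take what B3LYP-D3(BJ)/def2-SVP gives for the barrier of a next step computed alike, add the class's median, and the result estimates the B3LYP-D3(BJ)/def2-TZVP barrier within an allowance of 1.0 kcal/mol: no fewer than eight of ten counted steps lay within the allowance. Left as it stands, this step's 34.3 kcal/mol at B3LYP-D3(BJ)/def2-SVP lies 6.7 kcal/mol from its barrier at B3LYP-D3(BJ)/def2-TZVP; the sum comes to 28.1 kcal/mol with the median, 0.5 kcal/mol away: within the allowance. This step belongs to the 85 steps counted.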